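Start with the two molecules as drawn. In `C/[N+:4]([O-:8])=[CH:9]/c1ccccc1F`, N4 carries a methyl group and the formally negative O8, and N4 is double-bonded to C9. C9 carries one hydrogen and an aryl ring with a fluorine ortho to the point of attachment. Read O8, N4 and C9 as one three-atom unit: an oxygen at one end, a carbon at the other, and a formally positive nitrogen between them. The second molecule is `C[C:6]#[C:1]CC#N`. Its triple bond runs between C6 and C1. C6 bears a plain methyl group. C1 bears a methylene group, and that methylene carries the cyano group. The two ends of the triple bond therefore carry different groups, and the two ends of the three-atom unit are different atoms too.

That gives the fork. Each end of the three-atom unit has to bond to one carbon of the triple bond, and there are two ways to pair them. Path 2 joins C9 to C1 and O8 to C6: `C/[N+:4]([O-:8])=[CH:9]/c1ccccc1F.C[C:6]#[C:1]CC#N>>C[N:4]1[O:8][C:6](C)=[C:1](CC#N)[C@@H:9]1c1ccccc1F`. Path 1 joins C9 to C6 and O8 to C1: `C/[N+:4]([O-:8])=[CH:9]/c1ccccc1F.C[C:6]#[C:1]CC#N>>C[N:4]1[O:8][C:1](CC#N)=[C:6](C)[C@@H:9]1c1ccccc1F`. Two bonds form on each path, and each product holds a five-membered ring made of N4, O8, C9 and the two former triple-bond carbons. On both paths C9-N4 drops to a single bond, and the bond between C1 and C6, drawn triple at the start, is drawn double in the product. The products differ in where the groups end up. In the product of path 2 the methyl group sits on the ring carbon bonded to O8, and the cyanomethyl group sits on the ring carbon bonded to C9. In the product of path 1 those two groups have swapped places.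

Open questions for later me. How far has each new bond come at its transition state? How high is each barrier? Which product lies lower in energy?

Take the bonds now, and note the convention: by bond order is meant the Wiberg bond order in the IAO basis, at B3LYP-D3(BJ)/def2-SVP. On path 2 the reacting atoms form a ring of five atoms at the saddle point. There, C9-C1 has covered 34% of the way to its product bond order at the transition state of path 2, and O8-C6 has covered 32% of the way to its product bond order. Path 1 also has a ring of five reacting atoms at its saddle point. Here, C9-C6 has covered 34% of the way to its product bond order at the transition state of path 1, and O8-C1 has covered 33% of the way to its product bond order. For the position on the path, the transition state is early in both paths. Side by side, the two paths are about the same in the mean share of their change in bond order that the two forming bonds have made and the synchronicity, all at the transition state. What differs is the atom each end of the three-atom unit meets: on path 2, C9 meets the carbon with the cyanomethyl group and O8 meets the carbon with the methyl group, and on path 1 the pairing is the reverse.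

On to energies, both paths starting from the same two molecules. For everything below, the setting, unless another is named: electronic energy, ωB97M-V/def2-TZVP//B3LYP-D3(BJ)/def2-SVP, the gas phase, with a barrier measured from the separated molecules. Now the heights of the two saddle points: going from path 2 to path 1 raises the barrier in electronic energy above the separated molecules at ωB97M-V/def2-TZVP//B3LYP-D3(BJ)/def2-SVP in the gas phase by 1.2 kcal/mol, from 13.1 kcal/mol to 14.3 kcal/mol. In the calculation, path 2 is favoured over path 1, of the paths computed.

Now the products: the reaction energy in electronic energy between the separate, relaxed molecules of the two sides at ωB97M-V/def2-TZVP//B3LYP-D3(BJ)/def2-SVP in the gas phase on path 1, -48.2 kcal/mol, is higher than that on path 2, -50.6 kcal/mol.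

Last, the barriers from the geometry optimisation itself: the barrier in electronic energy above the separated molecules at B3LYP-D3(BJ)/def2-SVP in the gas phase on path 1, 9.8 kcal/mol, is higher than that on path 2, 8.7 kcal/mol.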